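Before any energy enters, the drawn partners already say a good deal. In `N#CC[C:9]#[N+:3][S-:2]`, C9 ends the chain of C9, N3 and S2 and carries a cyanomethyl group, which places a methylene carbon between C9 and the cyano group; N3 bears the formal positive charge and S2 the formal negative charge. In `FC(F)(F)Oc1cccc([CH:4]=[O:6])c1`, the carbonyl carbon C4 holds one hydrogen and a benzene ring, and that ring has a trifluoromethoxy group meta to C4. The reaction as drawn is `N#CC[C:9]#[N+:3][S-:2].FC(F)(F)Oc1cccc([CH:4]=[O:6])c1>>N#CC[C:9]1=[N:3][S:2][O:6][C@@H:4]1c1cccc(OC(F)(F)F)c1`. Two bonds form, C9-C4 and S2-O6, and a five-membered ring of C9, N3, S2, O6 and C4 closes. C4-O6 drops to a single bond, and C9-N3 drops from a triple to a double bond. The step drawn here, read from left to right, is a 1,3-dipolar cycloaddition of a nitrile sulfide to a carbonyl group. This way round is computed here as a rival to the other one; whether partners of these two kinds take it in an experiment is not said here.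

The saddle point and the minima on both sides were optimised at B3LYP-D3(BJ)/def2-SVP in gas phase, and each further level is a single point on those structures. How high is the barrier at each level, and how far apart do the levels lie for this one saddle point? Energies are given in electronic energy at B3LYP-D3(BJ)/def2-SVP in the gas phase, unless something else is named, and a barrier is counted from the complex of the two partners. The geometry's own level supplies a barrier of 18.8 kcal/mol in electronic energy above the complex of the two partners at B3LYP-D3(BJ)/def2-SVP in the gas phase. A single point with the same hybrid recipe and a second basis set brings a barrier of 19.0 kcal/mol in electronic energy above the complex of the two partners at B3LYP-D3(BJ)/6-31G(d)//B3LYP-D3(BJ)/def2-SVP in the gas phase. With a new functional and a new basis set, the next single point reports a barrier of 21.8 kcal/mol in electronic energy above the complex of the two partners at M06-2X/def2-TZVP//B3LYP-D3(BJ)/def2-SVP in the gas phase. The last single point, again with its own functional and basis set, reports a barrier of 22.0 kcal/mol in electronic energy above the complex of the two partners at ωB97X-D/6-311+G(d,p)//B3LYP-D3(BJ)/def2-SVP in the gas phase.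

Now the reaction energies, in the same order of levels. The geometry's own level opens with a reaction energy in electronic energy between the minima at the two ends of the path at B3LYP-D3(BJ)/def2-SVP in the gas phase that comes to -8.1 kcal/mol. The second basis set brings a reaction energy in electronic energy between the minima at the two ends of the path at B3LYP-D3(BJ)/6-31G(d)//B3LYP-D3(BJ)/def2-SVP in the gas phase that comes to -9.3 kcal/mol. Next comes a reaction energy in electronic energy between the minima at the two ends of the path at M06-2X/def2-TZVP//B3LYP-D3(BJ)/def2-SVP in the gas phase that comes to -18.2 kcal/mol. The last single point reports a reaction energy in electronic energy between the minima at the two ends of the path at ωB97X-D/6-311+G(d,p)//B3LYP-D3(BJ)/def2-SVP in the gas phase that comes to -12.8 kcal/mol.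

How large is each shift of the barrier? For the first single point, set against B3LYP-D3(BJ)/def2-SVP, B3LYP-D3(BJ)/6-31G(d)//B3LYP-D3(BJ)/def2-SVP moves the barrier, counted from the complex of the two partners, by 0.2 kcal/mol, which counts as about the same, both in electronic energy in the gas phase. For the second, set against B3LYP-D3(BJ)/def2-SVP, M06-2X/def2-TZVP//B3LYP-D3(BJ)/def2-SVP raises the barrier, counted from the complex of the two partners, by 3.0 kcal/mol, both in electronic energy in the gas phase. For the third, set against B3LYP-D3(BJ)/def2-SVP, ωB97X-D/6-311+G(d,p)//B3LYP-D3(BJ)/def2-SVP raises the barrier, counted from the complex of the two partners, by 3.2 kcal/mol, both in electronic energy in the gas phase.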